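`CC[N:6](/[CH:5]=[N:3]/CC#N)[C:8](C)=O`

Look at what sits on the reacting atoms. N6 carries an ethyl group and an acetyl group, whose carbonyl carbon is C8, and N6 is joined to C5, which bears one hydrogen. C5 is double-bonded to N3, and N3 carries a cyanomethyl group. Here is the step as drawn: `CC[N:6](/[CH:5]=[N:3]/CC#N)[C:8](C)=O>>CC/[N:6]=[CH:5]/[N:3](CC#N)[C:8](C)=O`.

As drawn, from left to right, this step is a 1,3-shift of an acyl group between the two nitrogens of an amidine.

Which bonds must change? C8-N6 breaks and C8-N3 forms, while N6-C5 rises to a double bond and C5-N3 drops to a single bond.

So how high should the barrier be? The forecaster pictured C8 bridging both nitrogens, with the carbonyl oxygen taking up negative charge. It reasoned that C8 would lose its conjugation with N6 before gaining it at N3. The forecaster thought the lone pair on N3 well placed to attack C8. It judged the acetyl carbonyl only moderately electrophilic. The forecaster concluded that the attack would ease the climb but leave a costly step.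

And where should the step end? The forecaster reasoned that the ethyl group would support the acetyl link on its nitrogen. It argued that the cyano group would weaken that link on the other nitrogen. You would therefore expect the product to lie above the reactant.

Now you can turn to the calculation. The level is ωB97M-V/def2-TZVP//B3LYP-D3(BJ)/def2-SVP in the gas phase, the energies are given in electronic energy and a barrier is counted from the reactant at its lowest located minimum, unless something else is named. The calculation gives a barrier that comes to 42.7 kcal/mol above the reactant at its lowest located minimum, in electronic energy at ωB97M-V/def2-TZVP//B3LYP-D3(BJ)/def2-SVP in the gas phase. The blind forecast of 33.0 kcal/mol for the barrier in electronic energy above the reactant at its lowest located minimum at ωB97M-V/def2-TZVP//B3LYP-D3(BJ)/def2-SVP in the gas phase turned out 9.7 kcal/mol too low.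

What happens once the molecule's vibrations enter? Zero-point motion brings you to a barrier that comes to 40.6 kcal/mol above the reactant at its lowest located minimum, in electronic energy with zero-point energy at ωB97M-V/def2-TZVP//B3LYP-D3(BJ)/def2-SVP in the gas phase. And enthalpy? There you read a barrier that comes to 40.7 kcal/mol above the reactant at its lowest located minimum, in enthalpy at ωB97M-V/def2-TZVP//B3LYP-D3(BJ)/def2-SVP in the gas phase. The next stop is a barrier that comes to 40.4 kcal/mol above the reactant at its lowest located minimum, in free energy (harmonic, 1 atm) at ωB97M-V/def2-TZVP//B3LYP-D3(BJ)/def2-SVP in the gas phase. Treat the low modes differently and you have a barrier that comes to 40.6 kcal/mol above the reactant at its lowest located minimum, in free energy (low modes after Grimme, 1 atm) at ωB97M-V/def2-TZVP//B3LYP-D3(BJ)/def2-SVP in the gas phase.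

One choice remains. A standard state is the fixed pressure or concentration at which every species is taken to stand when its free energy is counted. For the harmonic treatment, the change of standard state gives a barrier that comes to 40.4 kcal/mol above the reactant at its lowest located minimum, in free energy (harmonic, 1 M) at ωB97M-V/def2-TZVP//B3LYP-D3(BJ)/def2-SVP in the gas phase. With the Grimme treatment, you arrive at a barrier that comes to 40.6 kcal/mol above the reactant at its lowest located minimum, in free energy (low modes after Grimme, 1 M) at ωB97M-V/def2-TZVP//B3LYP-D3(BJ)/def2-SVP in the gas phase.

Where does the step lead? The path ends with a 1.7 kcal/mol reaction energy between the minima at the two ends of the path, in electronic energy at ωB97M-V/def2-TZVP//B3LYP-D3(BJ)/def2-SVP in the gas phase. Another count gives a 1.7 kcal/mol reaction energy between the reactant and the product, each at its lowest located minimum, in electronic energy at ωB97M-V/def2-TZVP//B3LYP-D3(BJ)/def2-SVP in the gas phase. The path also shows a 1.0 kcal/mol reaction energy between the minima at the two ends of the path, in electronic energy at B3LYP-D3(BJ)/def2-SVP in the gas phase. The blind forecast of 3.0 kcal/mol for the reaction energy in electronic energy between the reactant and the product, each at its lowest located minimum at ωB97M-V/def2-TZVP//B3LYP-D3(BJ)/def2-SVP in the gas phase turned out 1.3 kcal/mol too high, which counts as a hit.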